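`[N-:5]=[N+:2]=[O:8].N#CC[C:1]1=[CH:9]CCCC1`

What happens to the barrier when nitrous oxide adds across a ring double bond and the cyanomethyl group on C1 is replaced by an ethoxy group?

Let us begin with the drawings. The cyanomethyl member is `[N-:5]=[N+:2]=[O:8].N#CC[C:1]1=[CH:9]CCCC1>>N#CC[C@@:1]12CCCC[C@@H:9]1[N:5]=[N:2][O:8]2`, and the ethoxy member is `[N-:5]=[N+:2]=[O:8].CCO[C:1]1=[CH:9]CCCC1>>CCO[C@:1]12CCCC[C@H:9]1[N:5]=[N:2][O:8]2`. In each, C1 and C9 are the two carbons of the ring double bond. C1 carries the varied group and C9 carries a hydrogen. O8 forms a new bond to C1, N5 forms a new bond to C9, and the reacting atoms make a ring of five atoms at the transition state. The one change sits directly on an atom that gains a bond. In one member, C1 holds a methylene carbon bearing the cyano group; in the other, C1 holds the oxygen of the ethoxy group.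

The forecaster reasoned that the barrier would depend on how readily the double bond hands electrons to the poor dipole. It expected the ethoxy oxygen to donate strongly into the double bond and to make C9 a stronger nucleophile. It expected the cyanomethyl group to act only through its saturated carbon and to leave the double bond like that of a plain alkyl alkene or slightly poorer. The forecaster concluded that the ethoxy member would have the lower barrier, and it guessed a size for the gap.

The level is ωB97M-V/def2-TZVP//B3LYP-D3(BJ)/def2-SVP in the gas phase, the energies are given in electronic energy and a barrier is counted from the separated molecules, unless something else is named. The blind forecast that the ethoxy member would have the lower barrier holds: the barrier in electronic energy above the separated molecules at ωB97M-V/def2-TZVP//B3LYP-D3(BJ)/def2-SVP in the gas phase for the ethoxy member, 28.7 kcal/mol, is lower than that for the cyanomethyl member, 30.2 kcal/mol. As for the size of the difference, the blind forecast of 5.0 kcal/mol for the gap by which the ethoxy member would lie below the other, both barriers taken in electronic energy above the separated molecules at ωB97M-V/def2-TZVP//B3LYP-D3(BJ)/def2-SVP in the gas phase, came out 3.5 kcal/mol too large. Put as the effect of the one change, the barrier in electronic energy above the separated molecules at ωB97M-V/def2-TZVP//B3LYP-D3(BJ)/def2-SVP in the gas phase of the ethoxy member lies 1.5 kcal/mol below that of the cyanomethyl member.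

Now look at each transition state, one bond at a time. The varied group stands on C1. The bond to ask about now is O8-C1, which closes on that very atom. In the optimised structures, O8-C1 at the transition state of the ethoxy member, 2.24 Å, is longer than that bond at the transition state of the cyanomethyl member, 2.09 Å.

Next comes N5-C9, at the other end of the double bond. To say how far each bond has come, we need a measure: the bond orders are of Wiberg's kind, in the IAO basis, at B3LYP-D3(BJ)/def2-SVP. With that measure, the two members are about the same in the N5-C9 distance and the mean share of their change in bond order that the two forming bonds have made, all at the transition state. Within the ethoxy member, at the transition state of the ethoxy member, O8-C1 is less advanced than N5-C9.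

How evenly do the two forming bonds change? The synchronicity at the transition state of the cyanomethyl member, 0.84, is larger than that at the transition state of the ethoxy member, 0.68.

Where does each step end? The cyanomethyl product is `N#CC[C@@:1]12CCCC[C@@H:9]1[N:5]=[N:2][O:8]2` and the ethoxy product is `CCO[C@:1]12CCCC[C@H:9]1[N:5]=[N:2][O:8]2`, each with a new ring holding O8, N2, N5, C9 and C1. The reaction energy in electronic energy between the separate, relaxed molecules of the two sides at ωB97M-V/def2-TZVP//B3LYP-D3(BJ)/def2-SVP in the gas phase for the cyanomethyl member, -13.2 kcal/mol, is higher than that for the ethoxy member, -15.3 kcal/mol.

Now, how does the O8-C1 distance at the transition state go with the barrier?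

In this pair the lower barrier in electronic energy above the separated molecules at ωB97M-V/def2-TZVP//B3LYP-D3(BJ)/def2-SVP in the gas phase goes with the longer O8-C1 distance at the transition state.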